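Look first at the groups around the reacting atoms in `C[c:9]1[cH:2][cH:5]oc(=O)[cH:7]1.FC(F)(F)[C:6]#[CH:3]>>C[C:9]1=[CH:2][C@@H:5]2OC(=O)[C@H:7]1[CH:3]=[C:6]2C(F)(F)F`. As drawn, from left to right, this step is a Diels-Alder reaction of a 2-pyrone with an alkyne. Partner A is `C[c:9]1[cH:2][cH:5]oc(=O)[cH:7]1`, which bears C2, C5, C7 and C9, and partner B is `[CH:3]#[C:6]C(F)(F)F`, which bears C3 and C6. In partner A, C7 carries a hydrogen and stands between the ring carbonyl carbon and C9. C9 carries the methyl group, so the methyl sits right next to one reacting carbon. C5 also carries a hydrogen, and its other ring neighbour is the ring oxygen. The two reacting ends of the ring therefore have different neighbours: one is beside a carbonyl carbon, the other is bonded to oxygen. In partner B, C6 carries the trifluoromethyl group and C3 carries a hydrogen. The drawing also pairs the ends: C3 goes to C7, and C6 goes to C5.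

Two bonds form, C7-C3 and C5-C6, and the ring oxygen and the carbonyl carbon end up as a bridge between C5 and C7. The rest of the ring is redrawn around them: C7-C9 drops to a single bond, C2-C5 drops to a single bond, and C9-C2 rises to a double bond. C3-C6 ends as a double bond. That leaves several questions. Do the two new bonds grow at one pace, or does one run ahead, given the different neighbours at each end? Where on the path does the transition state lie? Which partner gives electrons? What does the whole change cost?

By bond order is meant the Wiberg bond order in the IAO basis, by charge the IAO charge, at B3LYP-D3(BJ)/def2-SVP. The saddle point shows lengths of 2.25 Å for C7-C3 and 2.24 Å for C5-C6 at the transition state. The same two bonds end as ordinary single bonds, with C7-C3 measuring 1.52 Å at the product end of the path and C5-C6 measuring 1.52 Å. As for the pace, along the path C7-C3 and C5-C6 change together, and along the path the bonds change in one stage. Bond by bond, C7-C3 has made 32% of its change in bond order at the transition state, and C5-C6 has made 31% of its change in bond order. The transition state is early.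

The bonds already present in the ring have moved as well, and the optimised structure has a bond order of 1.41 for C9-C2 at the transition state, a bond order of 1.37 for C7-C9 and a bond order of 1.39 for C2-C5. The alkyne carbons show a bond order of 2.46 for C3-C6.

On the electrons, partner A has given up 0.10 e of charge at the transition state, and partner B has taken up 0.10 e of charge at the transition state. Among the frontier orbitals, the gap from the HOMO of partner B to the LUMO of partner A at B3LYP-D3(BJ)/def2-SVP, 7.2 eV, is larger than the gap from the HOMO of partner A to the LUMO of partner B at B3LYP-D3(BJ)/def2-SVP, 6.3 eV.

Now for the cost. Barriers are counted from the separated molecules; unless something else is named they are given in electronic energy, in the gas phase, at ωB97M-V/def2-TZVP//B3LYP-D3(BJ)/def2-SVP. The climb comes out as a 19.7 kcal/mol barrier above the separated molecules, in electronic energy at ωB97M-V/def2-TZVP//B3LYP-D3(BJ)/def2-SVP in the gas phase. What does it take to bend each partner into shape? The 17.9 kcal/mol of electronic energy to distort partner A, the 12.9 kcal/mol of electronic energy to distort partner B and the electronic interaction energy of -15.5 kcal/mol between them add up to the barrier of 15.3 kcal/mol in electronic energy above the separated molecules at B3LYP-D3(BJ)/def2-SVP in the gas phase. Where does the step end? The calculation gives a reaction energy of -46.0 kcal/mol between the separate, relaxed molecules of the two sides, in electronic energy at ωB97M-V/def2-TZVP//B3LYP-D3(BJ)/def2-SVP in the gas phase.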